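The forecaster's first thought was that this should be a loss of molecular hydrogen across a ring of reacting atoms. I start from the same drawing, `C[CH:4]1N/[C:1]1=[CH:8]/[CH3:3]>>C[C:4]1=[C:1]([CH:8]=[CH2:3])N1.[H][H]`.

I read the reactant, `[CH3:3]/[CH:8]=[C:1]1/N[CH:4]1C`. It has a three-membered ring made of nitrogen, C1 and C4. C4 carries a methyl group and H4. C1 carries the exocyclic double bond to C8. C8 is bonded to the methyl carbon C3, and H3 sits on C3.

I read the products, `[CH2:3]=[CH:8][C:1]1=[C:4](C)N1` and `[H][H]`. C4-H4 breaks. C3-H3 breaks. H4-H3 forms. C4-C1 rises to a double bond. C1-C8 drops to a single bond. C3-C8 rises to a double bond. The reacting atoms are H4, C4, C1, C8, C3 and H3, a ring of six at the transition state.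

Now the forecast, before any number. The forecaster reasoned that two strong bonds from carbon to hydrogen would have to be given up while the new bond between the hydrogens was only partly made. It reasoned that such an elimination should be costly even in a benign case. The forecaster thought that the product ring, with its nitrogen lone pair next to an endocyclic double bond, would be a very poor place to end. It expected the reaction to be strongly uphill, and it expected that penalty to be felt already at the saddle point. The forecaster judged that the methyl group on C4 could not offset this. From all that it guessed a barrier.

The forecaster argued that so endothermic a step should have a product-like transition state. It expected the methyl bond C3-H3 to be clearly stretched there. It expected H4-H3 to be close to the distance in free hydrogen, though it should still be somewhat longer.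

I move on to the calculation, geometry first. I begin at the bonds that go. The optimised reactant has a C4-H4 distance of 1.10 Å at the reactant end of the path and a C3-H3 distance of 1.10 Å. At the saddle point I find a C4-H4 distance of 1.65 Å at the transition state and a C3-H3 distance of 1.71 Å. On the methyl bond, the forecast of 1.50 Å for C3-H3 came out 0.21 Å too short. I set the two against each other: C4-H4 at the transition state, 1.65 Å, is shorter than C3-H3, 1.71 Å.

Next the new bond. The saddle point shows an H4-H3 distance of 0.92 Å at the transition state, and the path ends with an H4-H3 distance of 0.76 Å at the product end of the path. The blind forecast of 0.92 Å for H4-H3 at the transition state came out exactly right, which counts as a hit.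

How does the path run? In the calculation, the path runs in one stage. Also, along the path C4-H4 and C3-H3 change together.

How far has each bond come? I need a convention here: bond orders are Wiberg bond orders in the IAO basis and charges are IAO charges, at B3LYP-D3(BJ)/def2-SVP. For the breaking pair, the bond order of C4-H4 at the transition state, 0.30, and that of C3-H3, 0.31, are about the same. The new bond has a bond order of 0.61 for H4-H3 at the transition state. The carbon frame shows a bond order of 1.43 for C4-C1, a bond order of 1.43 for C1-C8 and a bond order of 1.46 for C3-C8. As a summary figure, on average the three forming and breaking bonds stand at 66% of their change in bond order. Where the saddle point lies on the path: the blind forecast that the transition state would be late holds: the transition state is late.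

I check the hydrogens' charges too. H4 carries a charge of 0.14 e on H4 at the reactant end of the path and a charge of 0.00 e on H4 at the transition state. H3 carries a charge of 0.13 e on H3 at the reactant end of the path and a charge of 0.00 e on H3 at the transition state.

Now the energies. The convention comes once: the level is ωB97M-V/def2-TZVP//B3LYP-D3(BJ)/def2-SVP in the gas phase and the energies are given in electronic energy, unless something else is named; a barrier is counted from the minimum at the reactant end of the path. The two ends of the path are separated by a reaction energy of 62.7 kcal/mol in electronic energy between the minima at the two ends of the path at ωB97M-V/def2-TZVP//B3LYP-D3(BJ)/def2-SVP in the gas phase. For the climb I look at two other functionals on the same geometries. One yields an 88.5 kcal/mol barrier in electronic energy above the minimum at the reactant end of the path at B3LYP-D3(BJ)/def2-SVP in the gas phase. Another yields a 94.0 kcal/mol barrier in electronic energy above the minimum at the reactant end of the path at M06-2X/def2-TZVP//B3LYP-D3(BJ)/def2-SVP in the gas phase. The reference value is a 94.3 kcal/mol barrier in electronic energy above the minimum at the reactant end of the path at ωB97M-V/def2-TZVP//B3LYP-D3(BJ)/def2-SVP in the gas phase. As to the height, the blind forecast of 72.0 kcal/mol for the barrier in electronic energy above the minimum at the reactant end of the path at ωB97M-V/def2-TZVP//B3LYP-D3(BJ)/def2-SVP in the gas phase came out 22.3 kcal/mol too low.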